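In `CCO[C:3](/[CH:8]=[N:6]/C)=[N+:7]=[N-:1]>>CCO[c:3]1[cH:8][n:6](C)[n:1][n:7]1` the one bond to be made is N6-N1. As drawn, from left to right, this step is a ring closure of an alpha-diazoimine to a 1,2,3-triazole. No bond has to be broken as drawn. In the reactant C3 bears the ethoxy group and the diazo unit, whose inner nitrogen N7 carries the formal positive charge and whose terminal nitrogen N1 carries the formal negative charge. C3 is also bonded to C8, a carbon with one hydrogen, and C8 is double-bonded to N6, the imine nitrogen, which bears a methyl group. N1 and N6 are the ends of this chain. With the new bond N6-N1 the ends join, C8-C3 rises to a double bond, and N6-C8 and C3-N7 drop to single bonds. The product has a five-membered ring with three adjacent nitrogens and no formal charges. N6 now bears N1, C8 and the methyl group. The geometries come from B3LYP-D3(BJ)/def2-SVP; the barriers, electronic energies in the gas phase, count from the reactant at its lowest located minimum. From B3LYP-D3(BJ)/def2-SVP to B3LYP-D3(BJ)/def2-TZVP this step's barrier goes from 6.2 kcal/mol to 7.6 kcal/mol: by +1.4 kcal/mol. For that change the class's median is +1.0 kcal/mol over 80 steps computed alike; eight of ten lie between +0.5 kcal/mol and +1.3 kcal/mol; this step lies over the upper end of that span. In eight of ten or more of these steps the class's median, added to the barrier at B3LYP-D3(BJ)/def2-SVP, gave the barrier at B3LYP-D3(BJ)/def2-TZVP to within 0.5 kcal/mol: on a next step of the class computed alike allow for that much. This step's own barriers, 6.2 kcal/mol at B3LYP-D3(BJ)/def2-SVP and 7.6 kcal/mol at B3LYP-D3(BJ)/def2-TZVP, differ by 1.4 kcal/mol; the sum with the median, 7.2 kcal/mol, is 0.4 kcal/mol off, within the allowance; the allowance is the longer of the span's two sides from the median, so a step beyond the end nearer the median can still lie within the allowance. This step belongs to the 80 steps counted.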